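I start from the drawing of the reactant, `C[O:3][C:6]1(C)C[CH2:2][C:1]1(C)O`. It is a ring of four carbons. C6 carries a methoxy group through O3 and also a methyl group. Its ring neighbour C1 carries a hydroxyl group and a methyl group. C2 is the methylene carbon bonded to C1.

Now the product, `C[O:3][C:1](C)(O)[C:6]1(C)C[CH2:2]1`. The ring has three carbons, and C6 is still in it. C1 stands outside the ring, and it holds the methoxy oxygen O3 beside its hydroxyl group. With labels the whole change is `C[O:3][C:6]1(C)C[CH2:2][C:1]1(C)O>>C[O:3][C:1](C)(O)[C:6]1(C)C[CH2:2]1`.

I go through the bonds one by one. C1-C2 breaks, and that opens the old ring. C6-C2 forms, and that closes the new ring. C6-O3 breaks. C1-O3 forms. So two groups swap places across the C1 to C6 link, which itself stays. C2 goes from C1 to C6, O3 goes from C6 to C1. The reacting atoms C1, C2, C6 and O3 make a ring of four atoms at the transition state.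

How far has each of the four bonds come at the saddle point? I fix the yardstick: bond orders are Wiberg bond orders in the IAO basis, at B3LYP-D3(BJ)/def2-SVP. For the two new bonds, C6-C2 is further along than C1-O3 at the transition state. Against the breaking carbon-carbon bond, C1-C2 is further along than C6-C2 at the transition state. On the oxygen side, at the transition state, C1-O3 is less advanced than C6-O3. Where on the path does the saddle point lie? By the calculation, this is a central transition state.

Now the energies. The convention comes in here: energies are given in electronic energy at ωB97M-V/def2-TZVP//B3LYP-D3(BJ)/def2-SVP in the gas phase, unless something else is named, and a barrier is counted from the minimum at the reactant end of the path. How high is the climb? The computed path has a barrier of 86.7 kcal/mol in electronic energy above the minimum at the reactant end of the path at ωB97M-V/def2-TZVP//B3LYP-D3(BJ)/def2-SVP in the gas phase. And between the two ends? There I find a reaction energy of 2.4 kcal/mol in electronic energy between the minima at the two ends of the path at ωB97M-V/def2-TZVP//B3LYP-D3(BJ)/def2-SVP in the gas phase.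

What was there to say about this barrier before the calculation of this reaction? I turn to the class.

The members of the class share this much: C6-C2 and C1-O3 form, and C1-C2 and C6-O3 break, from one reactant molecule, in the RGD1 data set, computed anew at B3LYP-D3(BJ)/def2-SVP. Nothing else is shared by rule. The numbers of the class are counted over the 57 reactions of this class from the RGD1 data set that we have computed anew, each with a path of our own that joins its two ends.

The anchor is a median barrier of the class of 86.7 kcal/mol in electronic energy above the minimum at the reactant end of the path. For the present reaction, the class card's estimate of 86.6 kcal/mol for the barrier in electronic energy above the minimum at the reactant end of the path at ωB97M-V/def2-TZVP//B3LYP-D3(BJ)/def2-SVP in the gas phase, made without this reaction, came out 0.1 kcal/mol too low. How good is such an estimate across the set? The count gives a mean absolute error of 4.1 kcal/mol for the card's own estimate of the barrier in electronic energy (the median of the other members), each member left out in turn.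

The lengths remain. I take the bonds in turn, and I begin with the breaking bond to oxygen. The spread runs from a 10th-percentile C6-O3 length of 1.93 Å at the transition states of the class through a median C6-O3 length of 2.18 Å to a 90th-percentile C6-O3 length of 2.46 Å. For this bond, the class card's estimate of 2.18 Å for C6-O3 at the transition state, made without this reaction, came out 0.14 Å too long. The optimised saddle point has C6-O3 measuring 2.04 Å at the transition state.

Next the ring-closing bond. The card holds a 10th-percentile C6-C2 length of 2.06 Å at the transition states of the class. Here the class card's estimate of 2.16 Å for C6-C2 at the transition state, made without this reaction, came out 0.21 Å too long. The saddle point itself shows C6-C2 measuring 1.95 Å at the transition state.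

Then the ring-opening bond. The card holds a 10th-percentile C1-C2 length of 2.06 Å at the transition states of the class. For it, the class card's estimate of 2.23 Å for C1-C2 at the transition state, made without this reaction, came out 0.17 Å too short. The structure has C1-C2 measuring 2.40 Å at the transition state.

One bond is left, the new bond to oxygen. For it, the class card's estimate of 2.39 Å for C1-O3 at the transition state, made without this reaction, came out 0.05 Å too long. At this reaction's own saddle point I find C1-O3 measuring 2.34 Å at the transition state.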